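Before any number, I read the drawing: `C[C:7]1=[N+:8]([O-:5])CCC1.C/[CH:6]=[CH:4]/CO>>C[C@:7]12CCC[N:8]1[O:5][C@@H:6](C)[C@@H:4]2CO`. On the left, C7 carries a methyl group and sits in a five-membered ring with N8. N8 bears the formal positive charge and holds O5, which bears the negative one. On the alkene, C6 carries a methyl group and C4 carries a hydroxymethyl group, trans to each other as drawn. Two bonds form: C7-C4 is a new bond and O5-C6 is a new bond, and these close a second five-membered ring of C7, N8, O5, C6 and C4. C7-N8 drops to a single bond, and C4-C6 drops to a single bond.

As drawn, from left to right, this step is a 1,3-dipolar cycloaddition of a nitrone to an alkene.

The transition state in the calculation is endo, with the methyl group on the alkene as the reference group, and its reacting atoms form a ring of five atoms. When I plan a reaction, I want one figure for the barrier in my notebook. Which figure is it? How high does the saddle point stand, and from where should its height be counted? There is one saddle point here, with several ways of stating its height.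

For this text, unless the sentence names something else, read every energy as electronic energy at ωB97M-V/def2-TZVP on geometries from B3LYP-D3(BJ)/def2-SVP in the gas phase and every barrier as measured from the separated molecules. On that convention, the calculation places the saddle point at a barrier of 17.2 kcal/mol in electronic energy above the separated molecules at ωB97M-V/def2-TZVP//B3LYP-D3(BJ)/def2-SVP in the gas phase.

Now I go through the kinds of energy, one line at a time. Zero-point energy is the vibrational energy that a molecule keeps even at absolute zero. Including it gives a barrier of 19.1 kcal/mol in electronic energy with zero-point energy above the separated molecules at ωB97M-V/def2-TZVP//B3LYP-D3(BJ)/def2-SVP in the gas phase. Enthalpy is the next line, with a barrier of 18.2 kcal/mol in enthalpy above the separated molecules at ωB97M-V/def2-TZVP//B3LYP-D3(BJ)/def2-SVP in the gas phase. Then comes a barrier of 32.9 kcal/mol in free energy (harmonic, 1 atm) above the separated molecules at ωB97M-V/def2-TZVP//B3LYP-D3(BJ)/def2-SVP in the gas phase. A different treatment of the low modes brings a barrier of 33.2 kcal/mol in free energy (low modes after Grimme, 1 atm) above the separated molecules at ωB97M-V/def2-TZVP//B3LYP-D3(BJ)/def2-SVP in the gas phase. A change of standard state gives a barrier of 31.0 kcal/mol in free energy (harmonic, 1 M) above the separated molecules at ωB97M-V/def2-TZVP//B3LYP-D3(BJ)/def2-SVP in the gas phase. The same change on the low-mode count gives a barrier of 31.3 kcal/mol in free energy (low modes after Grimme, 1 M) above the separated molecules at ωB97M-V/def2-TZVP//B3LYP-D3(BJ)/def2-SVP in the gas phase.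

All of these lines start from the two molecules apart. A second starting point gives a barrier of 24.4 kcal/mol in electronic energy above the complex of the two partners at ωB97M-V/def2-TZVP//B3LYP-D3(BJ)/def2-SVP in the gas phase. The free-energy line from there reads as a barrier of 29.5 kcal/mol in free energy (harmonic, 1 M) above the complex of the two partners at ωB97M-V/def2-TZVP//B3LYP-D3(BJ)/def2-SVP in the gas phase. How far apart do the two starting points lie? Counted from the complex of the two partners the barrier in electronic energy at B3LYP-D3(BJ)/def2-SVP in the gas phase is 8.2 kcal/mol higher than counted from the separated molecules. Keep basis-set superposition in mind: with a double-zeta basis, partners that sit close use each other's basis functions, so the complex and the saddle point both come out a few kcal/mol too low relative to the separated molecules.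

That leaves the product end of the path.

The step shows a reaction energy that comes to -14.2 kcal/mol in electronic energy between the minima at the two ends of the path at B3LYP-D3(BJ)/def2-SVP in the gas phase.

The step ends with a reaction energy that comes to -20.3 kcal/mol in electronic energy between the minima at the two ends of the path at ωB97M-V/def2-TZVP//B3LYP-D3(BJ)/def2-SVP in the gas phase.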